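Two new bonds have to be made in `O=C1CC[N+:3](=[CH2:8])[N-:2]1.CN(C)C(=O)[C:7]#[CH:6]>>CN(C)C(=O)[C:7]1=[CH:6][N:2]2C(=O)CC[N:3]2[CH2:8]1`: C8-C7 and N2-C6. In the same step C8-N3 drops to a single bond, and C7-C6, drawn triple in the alkyne, stands as a double bond in the product.

The step drawn here, read from left to right, is a 1,3-dipolar cycloaddition of an azomethine imine to an alkyne.

Look at the left side of the drawing. The ring partner is a five-membered lactam-type ring with a positive charge on N3 and a negative charge on N2, and C8 is a methylene end on N3. The other partner is a terminal alkyne: C6 carries a hydrogen and C7 carries the dimethylamide group. So C8 has to meet C7, and N2 has to meet C6. The product has no formal charges left and holds two five-membered rings that share a nitrogen-nitrogen bond.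

When somebody hands me a barrier for this step, I want to know what the figure really is. How high is the climb? What kind of energy goes into the number? From what starting point is it counted?

Here the level is ωB97M-V/def2-TZVP//B3LYP-D3(BJ)/def2-SVP in the gas phase, energies are told in electronic energy and a barrier is measured from the separated molecules, save where something else is named. On that footing the calculation gives a 4.3 kcal/mol barrier in electronic energy above the separated molecules at ωB97M-V/def2-TZVP//B3LYP-D3(BJ)/def2-SVP in the gas phase.

That is the bare figure, and other kinds of energy stand beside it. Zero-point energy comes in with a 5.6 kcal/mol barrier in electronic energy with zero-point energy above the separated molecules at ωB97M-V/def2-TZVP//B3LYP-D3(BJ)/def2-SVP in the gas phase. The enthalpy of activation is the heat content of the saddle point minus that of the starting molecules, with vibrational and thermal energy counted in. For enthalpy the climb comes out as a 5.2 kcal/mol barrier in enthalpy above the separated molecules at ωB97M-V/def2-TZVP//B3LYP-D3(BJ)/def2-SVP in the gas phase. Free energy is the next kind, and here we meet an 18.4 kcal/mol barrier in free energy (harmonic, 1 atm) above the separated molecules at ωB97M-V/def2-TZVP//B3LYP-D3(BJ)/def2-SVP in the gas phase. A separate treatment of the low modes brings a 19.3 kcal/mol barrier in free energy (low modes after Grimme, 1 atm) above the separated molecules at ωB97M-V/def2-TZVP//B3LYP-D3(BJ)/def2-SVP in the gas phase. The standard state is the last thing to change, and with those low modes it gives a 17.4 kcal/mol barrier in free energy (low modes after Grimme, 1 M) above the separated molecules at ωB97M-V/def2-TZVP//B3LYP-D3(BJ)/def2-SVP in the gas phase. The harmonic treatment in that standard state has a 16.5 kcal/mol barrier in free energy (harmonic, 1 M) above the separated molecules at ωB97M-V/def2-TZVP//B3LYP-D3(BJ)/def2-SVP in the gas phase.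

All of these start from the separated molecules. The count has a second place to start from. Seen from there, the same saddle point stands at a 15.6 kcal/mol barrier in electronic energy above the complex of the two partners at ωB97M-V/def2-TZVP//B3LYP-D3(BJ)/def2-SVP in the gas phase. Free energy from the same start brings a 17.1 kcal/mol barrier in free energy (low modes after Grimme, 1 M) above the complex of the two partners at ωB97M-V/def2-TZVP//B3LYP-D3(BJ)/def2-SVP in the gas phase.

How far apart do the two starting points lie? Counted from the complex of the two partners the barrier in electronic energy at B3LYP-D3(BJ)/def2-SVP in the gas phase is 13.5 kcal/mol higher than counted from the separated molecules. One caution: in a basis of this size each partner borrows the other's basis functions once the two are close, which lowers the complex and the transition state by a few kcal/mol against the separated molecules (basis-set superposition).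

Where does the step lead? The step has a reaction energy that comes to -50.6 kcal/mol in electronic energy between the minima at the two ends of the path at ωB97M-V/def2-TZVP//B3LYP-D3(BJ)/def2-SVP in the gas phase. The path shows a reaction energy that comes to -50.8 kcal/mol in electronic energy between the minima at the two ends of the path at B3LYP-D3(BJ)/def2-SVP in the gas phase.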